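`[CH:2]#[N+:5][S-:9].CS[CH:7]=[CH2:4]>>CS[C@@H:7]1[S:9][N:5]=[CH:2][CH2:4]1`

`N#CC[C:2]#[N+:5][S-:9].CS[CH:7]=[CH2:4]>>CS[C@@H:7]1[S:9][N:5]=[C:2](CC#N)[CH2:4]1`

The two reactions shown share their class: either one, taken from left to right as drawn, is a 1,3-dipolar cycloaddition of a nitrile sulfide to an alkene.

The single change between the two structures is the group on C2: a hydrogen atom in the hydrogen member, a cyanomethyl group in the cyanomethyl member. On the left-hand side of each stand two separate molecules. One is the nitrile sulfide, the chain C2, N5, S9 with a triple bond C2-N5, a positive formal charge on N5 and a negative one on S9. The other, the same in both members, is an alkene with the double bond C4-C7, where C4 is a methylene end and C7 carries a methylsulfanyl group. On the right-hand side stands one molecule, a five-membered ring of three carbons, one nitrogen and one sulfur, free of formal charges. In both members C2-C4 and S9-C7 are the new bonds, C2-N5 drops to a double bond, and C4-C7 drops to a single bond; no bond is broken outright. The varied group sits directly on C2, one of the atoms whose bonds change, on both sides of the reaction. In the cyanomethyl member its methylene carbon is the atom bonded to C2, and its cyano group stands one atom further off.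

Reaction energies are ranked with their signs, the more negative being the lower, and not ranked at 1.0 kcal/mol or less apart; the structures of reactants and products were optimised once, at B3LYP-D3(BJ)/def2-SVP, and their harmonic frequencies come from that level too; only the kind of energy changes; level and medium stay B3LYP-D3(BJ)/def2-SVP and the gas phase; for both members the reaction energy is taken between the separate, relaxed molecules of the two sides, right-hand side less left-hand side; free energy is meant at 298.15 K, with each molecule as an ideal gas at 1 atm; two molecules end as one in both reactions: translation and rotation are given up for vibration, a loss of entropy that the free energy counts and the electronic energy does not.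

The hydrogen member has a reaction energy of -48.3 kcal/mol in electronic energy, the cyanomethyl member one of -53.8 kcal/mol; the cyanomethyl member's reaction energy is the lower of the two, by 5.5 kcal/mol.

For the reaction energy in free energy the calculation returns -31.1 kcal/mol for the hydrogen member and -35.0 kcal/mol for the cyanomethyl member, so that the cyanomethyl member lies 3.9 kcal/mol lower.

Subtracting the hydrogen member's reaction energy from the cyanomethyl member's gives the energy of a formal exchange: the cyanomethyl member's reaction forwards, the hydrogen member's backwards.

On going from electronic energy to free energy the reaction energy of the hydrogen member shifts by +17.2 kcal/mol, the one of the cyanomethyl member by +18.8 kcal/mol; with its sign, the difference is -5.5 kcal/mol before and -3.9 kcal/mol after the change, 1.6 kcal/mol apart.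

Within the class (1,131 counted pairs from 621 reactions), this change of the kind of energy shifts a reaction energy by 17.4 kcal/mol and the difference within a pair by 0.7 kcal/mol, median sizes; in eight pairs out of ten the difference changes by at most 1.4 kcal/mol; of 879 pairs with a lower member in electronic energy, that member is still the lower in free energy in 802, the other one in none, and the call is too close in 77; this pair was itself counted.

For a pair of the class that was not counted, estimate the difference in free energy by the one in electronic energy; eight times out of ten the two lie within 1.4 kcal/mol; in 802 of the 879 ranked pairs the lower member stays the same; single reaction energies are shifted at least twice as much, 17.4 kcal/mol against 0.7 kcal/mol in the median; the counts compare one setting with the other and give no verdict on the harmonic treatment.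

The rule, applied to this pair, misses by 1.6 kcal/mol, outside the 1.4 kcal/mol allowed; the cyanomethyl member stays the lower member, in electronic energy and in free energy.

How often such an estimate holds was counted on some computed cases of the class; for further cases it may hold less often.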